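`CC(=O)[C@@]1(C)C[C@H:2]2[N:4]=[N:5][C@@H:3]1[CH:6]=[N:1]2`

On the quaternary carbon next to C3 sit a methyl group and the group that changes: acetyl in `CC(=O)[C@@]1(C)C[C@@H:2]2[N:1]=[CH:6][C@H:3]1[N:5]=[N:4]2`, methylsulfonyl in `C[C@@]1(S(C)(=O)=O)C[C@H:2]2[N:1]=[CH:6][C@@H:3]1[N:5]=[N:4]2`. C3 and C2 are the bridgeheads of the bicycle. Between them run three bridges: N5 doubly bonded to N4, C6 doubly bonded to N1, and the quaternary carbon joined to a methylene group. In the step, C3-N5 and N4-C2 break and the two nitrogens leave as a nitrogen molecule. C3-C6 and C2-N1 rise to double bonds, N4-N5 rises to a triple bond, and N1-C6 drops to a single bond. The changed group therefore stands on neither atom of a breaking bond, but on a neighbour of C3.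

The forecaster reasoned that C3 would carry some electron deficiency as its bond to N5 lengthened. It thought both groups would pull electrons through the bonds and that the methylsulfonyl group would pull harder. That stronger pull should destabilise the deficiency on C3 a little more. The forecaster also thought, mistakenly, that the acetyl group should mix its pi system into the developing C3-C6 pi bond; the saturated quaternary carbon between them rules out such conjugation. The forecaster expected the acetyl member to have the lower barrier and guessed a figure for the gap.

What follows is electronic energy at ωB97M-V/def2-TZVP on geometries from B3LYP-D3(BJ)/def2-SVP in the gas phase wherever nothing else is named, with each barrier counted from the reactant at its lowest located minimum. On the direction of the change, the blind forecast that the acetyl member would have the lower barrier holds: the barrier in electronic energy above the reactant at its lowest located minimum at ωB97M-V/def2-TZVP//B3LYP-D3(BJ)/def2-SVP in the gas phase for the acetyl member, 11.0 kcal/mol, is lower than that for the methylsulfonyl member, 14.3 kcal/mol. The blind forecast of 1.5 kcal/mol for the gap by which the acetyl member would lie below the other, both barriers taken in electronic energy above the reactant at its lowest located minimum at ωB97M-V/def2-TZVP//B3LYP-D3(BJ)/def2-SVP in the gas phase, came out 1.8 kcal/mol too small, which counts as a hit. Put member against member, the barrier in electronic energy above the reactant at its lowest located minimum at ωB97M-V/def2-TZVP//B3LYP-D3(BJ)/def2-SVP in the gas phase of the methylsulfonyl member lies 3.3 kcal/mol above that of the acetyl member.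

What do the two transition states look like? By bond order is meant the Wiberg bond order in the IAO basis, by charge the IAO charge, at B3LYP-D3(BJ)/def2-SVP. The changed group stands beside C3. The bond to ask about is C3-N5, and N4-C2 at the other bridgehead goes beside it. N4-C2 at the transition state of the acetyl member, 1.78 Å, is shorter than C3-N5, 1.87 Å. The methylsulfonyl member shows its own pair of distances: C3-N5 at the transition state of the methylsulfonyl member, 1.88 Å, is longer than N4-C2, 1.77 Å. Across the pair, the two members are about the same in the C3-N5 distance, the N4-C2 distance, the charge on C3, the charge on N5, the charge on N4 and the charge on C2, all at the transition state. On how evenly the two bonds part in the acetyl member, C3-N5 and N4-C2 are about equally far along at the transition state of the acetyl member. As for the place on the path, the transition state is early in both members.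

The step ends in `CC(=O)[C@]1(C)C=CN=CC1` or `C[C@]1(S(C)(=O)=O)C=CN=CC1`, each with `N#N`. For those two ends, the reaction energy in electronic energy between the separate, relaxed molecules of the two sides at ωB97M-V/def2-TZVP//B3LYP-D3(BJ)/def2-SVP in the gas phase for the acetyl member, -34.7 kcal/mol, is higher than that for the methylsulfonyl member, -36.7 kcal/mol. Beside all this stands a second pair of barriers: the barrier in electronic energy above the reactant at its lowest located minimum at B3LYP-D3(BJ)/def2-SVP in the gas phase for the methylsulfonyl member, 10.2 kcal/mol, is higher than that for the acetyl member, 7.7 kcal/mol.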